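`[C-:9]#[O+:2].CN[C:5](=O)[NH:1]N`

What has to happen for C5-C9 and N1-C9 to form and N1-C5 to break in `[C-:9]#[O+:2].CN[C:5](=O)[NH:1]N>>CN[C:5](=O)[C:9](=[O:2])[NH:1]N`, and how firmly can a barrier for that step be stated?

A class here gathers steps in which the same bonds change; in this step a carbon-carbon bond forms, a carbon-nitrogen bond forms, a carbon-nitrogen bond breaks and a carbon-oxygen triple bond becomes a double bond; its fellow members are steps that start from two molecules, from a public data set, recomputed here. The class takes in which changing bonds share an atom and leaves out all else in a structure; in size the members go up to 10 non-hydrogen atoms.

Let us take the two molecules one at a time. One is carbon monoxide, with C9 joined to O2 by a triple bond; C9 bears the formal negative charge and O2 the formal positive charge. The other is an open-chain urea derivative. Its carbonyl carbon, C5, carries the carbonyl oxygen, a methylamino group and N1. N1 carries one hydrogen and an amino group. C5 and N1 are directly bonded in this molecule, and C9 is bonded to neither of them. The carbon of carbon monoxide has to enter between these two atoms: C5-C9 forms on one side, N1-C9 forms on the other, and N1-C5 breaks. C9-O2 is drawn as a double bond in the product. What is new in the product is a carbonyl group at C9, uncharged, bonded to C5 and N1, which gives two carbonyl groups on adjacent carbons, with N1 now an amide nitrogen on C9.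

Electronic energies in the gas phase, barriers from the separated molecules; both levels on geometries from B3LYP-D3(BJ)/def2-SVP. 65.2 kcal/mol at M06-2X/def2-TZVP, 65.4 kcal/mol at ωB97M-V/def2-TZVP: this step's barrier moves by +0.2 kcal/mol between the two. The 68 steps of its class computed alike show +0.5 kcal/mol in the median for that change, eight of ten between -0.4 kcal/mol and +1.3 kcal/mol: this step lies inside that span. The class's median move is small, +0.5 kcal/mol, so it is the allowance that counts; the barrier at ωB97M-V/def2-TZVP of a next step computed alike is estimated by its barrier at M06-2X/def2-TZVP with the class's median added, give or take 0.9 kcal/mol: the sum lay that near in eight of ten or more of the steps counted. With nothing added this step's barriers at M06-2X/def2-TZVP and at ωB97M-V/def2-TZVP lie 0.2 kcal/mol apart; with the median added the sum reads 65.7 kcal/mol and misses by 0.3 kcal/mol: within the allowance; here the barrier at M06-2X/def2-TZVP taken as it is lies nearer than the sum. This step is itself among the 68 steps counted.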